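What is the barrier of this step at two levels of theory, and where does it stand among the steps of its class? The groups at the reacting atoms can be read off the drawn reaction, `C=[C:5](C)[N:7](N)[C:1](=O)[O:2]C>>C=[C:5](C)[O:2]C.N[N:7]=[C:1]=O`. The reactant `C=[C:5](C)[N:7](N)[C:1](=O)[O:2]C` is a methyl carbamate with two further groups on its nitrogen. N7 carries an amino group, the carbonyl carbon C1 and the alkene carbon C5. C5 carries a methyl group and a methylene end, which is joined to it by the carbon-carbon double bond. C1 carries the carbonyl oxygen and O2, and O2 carries a methyl group. The steps of its class are taken from two public data sets and computed anew: those in which the same pattern of bonds between the same elements forms, breaks and changes in order. One molecule comes apart here into two, and no partner takes part. Four atoms carry the bond changes: C5, N7, C1 and O2. N7-C5 breaks. C1-O2 breaks. C5-O2 forms. N7-C1 rises to a double bond. At the saddle point the reacting atoms form a ring of four atoms. The amino group on N7, the methyl group and methylene end on C5, the carbonyl oxygen on C1 and the methyl group on O2 stay attached throughout, and none of their bonds stands among those that change. One product, `C=[C:5](C)[O:2]C`, is an enol ether, in which C5 now bears a methoxy group. The other product, `N[N:7]=[C:1]=O`, is an isocyanate, in which C1 now bears only N7 and the carbonyl oxygen, and N7 bears only C1 and the amino group. Electronic energies in the gas phase, barriers from the minimum at the reactant end of the path; both levels on geometries from B3LYP-D3(BJ)/def2-SVP. At M06-2X/def2-TZVP this step's barrier is 81.1 kcal/mol, at ωB97M-V/def2-TZVP 79.3 kcal/mol: a move by -1.8 kcal/mol. Of its class 143 steps are computed alike: for them that move has a median of -3.2 kcal/mol, and eight of ten lie between -3.8 kcal/mol and -2.0 kcal/mol: this step lies over the upper end of that span. In eight of ten or more of these steps the class's median, added to the barrier at M06-2X/def2-TZVP, gave the barrier at ωB97M-V/def2-TZVP to within 1.2 kcal/mol: on a next step of the class computed alike allow for that much. This step's own sum, 77.9 kcal/mol, misses its barrier at ωB97M-V/def2-TZVP by 1.4 kcal/mol: more than the allowance; without the median added the miss is 1.8 kcal/mol; this step is itself among the 143 steps counted.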